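Seeing `O[NH:7][C:2](=[O:1])[CH:5]=[CH2:6]` set beside `O[NH:7][CH2:6][CH:5]=[C:2]=[O:1]`, the forecaster thought at once of a nitrogen atom that migrates along a three-carbon chain. As drawn, N7 leaves the carbonyl carbon C2 and ends up on the terminal carbon C6. N7-C2 breaks and N7-C6 forms. C5-C6 drops to a single bond, and C2-C5 rises to a double bond, which leaves C2 doubly bonded to both of its neighbours in the product. The hydroxyl group on N7 is the same on both sides of the arrow.

The forecaster reasoned that N7, C2, C5 and C6 would have to close up into a four-membered array at the saddle point. It reasoned that a shift through such an array would lack any favourable orbital overlap, and that the barrier should for this reason stand above what pericyclic reactions usually cost. The forecaster judged the product to be the less stable end, since the stabilisation of the amide group would be lost and a reactive cumulene would take its place. From that imbalance it inferred that the transition state should come late. The forecaster pictured the old bond to C2 as largely broken there, and it expected the new bond to C6 to be fairly well developed. Both distances were expected to be of like size, with the forming one guessed to be the slightly longer of the two.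

The geometry of the saddle point comes before any energy. For the new bond, the optimised structure has an N7-C6 distance of 1.99 Å at the transition state, against an N7-C6 distance of 1.46 Å at the product end of the path. The blind forecast of 2.10 Å for N7-C6 at the transition state came out 0.11 Å too long, which counts as a hit. The bond that has to be given up starts from an N7-C2 distance of 1.39 Å at the reactant end of the path, and the saddle point shows an N7-C2 distance of 1.55 Å at the transition state. On this second distance, the forecast of 2.05 Å for N7-C2 came out 0.50 Å too long.

How far each bond has come is a matter of bond orders; by bond order is meant the Wiberg bond order in the IAO basis, by charge the IAO charge, at B3LYP-D3(BJ)/def2-SVP. At the saddle point the calculation finds N7-C6 with a bond order of 0.50 at the transition state and N7-C2 with a bond order of 0.82. Along the carbon chain and at the carbonyl group stand C5-C6 with a bond order of 1.31, C2-C5 with a bond order of 1.35 and C2-O1 with a bond order of 1.67. In terms of progress, N7-C6 has made 48% of its change in bond order, whereas N7-C2 has made 29% of its change in bond order. As for the course of the path, the path runs in two stages through a single transition state, with no minimum between them. For the pair of bonds as a whole, the two forming and breaking bonds have made 39% of their change in bond order on average at the transition state. Regarding the place of the saddle point along the path, the blind forecast that the transition state would be late does not hold: this is an early transition state.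

What remains is the energy, and a convention is needed here: what follows is electronic energy at ωB97M-V/def2-TZVP on geometries from B3LYP-D3(BJ)/def2-SVP in the gas phase wherever nothing else is named, with each barrier counted from the minimum at the reactant end of the path. Between its two ends the step has a 12.9 kcal/mol reaction energy in electronic energy between the minima at the two ends of the path at ωB97M-V/def2-TZVP//B3LYP-D3(BJ)/def2-SVP in the gas phase. Two other functionals were applied to the same geometries. One of them yields a barrier of 58.3 kcal/mol in electronic energy above the minimum at the reactant end of the path at B3LYP-D3(BJ)/def2-SVP in the gas phase. The other yields a barrier of 59.7 kcal/mol in electronic energy above the minimum at the reactant end of the path at M06-2X/def2-TZVP//B3LYP-D3(BJ)/def2-SVP in the gas phase. The reference calculation arrives at a barrier of 58.5 kcal/mol in electronic energy above the minimum at the reactant end of the path at ωB97M-V/def2-TZVP//B3LYP-D3(BJ)/def2-SVP in the gas phase. The blind forecast of 55.0 kcal/mol for the barrier in electronic energy above the minimum at the reactant end of the path at ωB97M-V/def2-TZVP//B3LYP-D3(BJ)/def2-SVP in the gas phase came out 3.5 kcal/mol too low.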